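Student: How high is the barrier when the amino alcohol hands its aminomethyl group to the imine, and what does the saddle point look like?

Let us begin with what a forecaster had to go on. It was shown the two reactants, `N[CH2:8][CH2:6][OH:9]` and `[H]/[N:4]=[CH:2]\C`, the two products, `[CH2:6]=[O:9]` and `C[CH:2]([NH2:4])[CH2:8]N`, and the list of bonds that change. It saw no energy, no length and no bond order. To fix the names, partner A is `N[CH2:8][CH2:6][OH:9]`, which bears H9, C6, C8 and O9, and partner B is `[H]/[N:4]=[CH:2]\C`, which bears C2 and N4.

The drawn structures already tell what has to happen. C8-C2 forms and H9-N4 forms. C6-C8 breaks and O9-H9 breaks. C6-O9 rises to a double bond, and C2-N4 drops to a single bond. The reacting atoms O9, H9, N4, C2, C8 and C6 close a ring of six atoms at the transition state.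

Now the reasoning from the structures alone. The forecaster judged the size of the ring to be favourable for such a transfer. It reasoned that the group moving across is a saturated carbon and not a hydrogen. A carbon atom, the forecaster argued, could not share its bonding between two partners as readily as a proton bridges two heteroatoms. The forecaster thought that the amino group on C8 would help only slightly. It thought that the methyl group on C2 would make that carbon somewhat less willing to accept the incoming group. The forecaster expected the new carbonyl group to supply the push and expected N4 to take up the proton readily. It therefore expected a very demanding climb. For the proton the forecaster pictured a position about midway between O9 and N4, so both bonds to H9 should be equally long. The forecaster assumed an energy balance near zero or mildly unfavourable, and it concluded that the saddle point would lie near the middle of the path.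

Then the calculation, starting with geometry. In the optimised saddle point the proton is found with H9-N4 measuring 1.06 Å at the transition state, to be set beside H9-N4 measuring 1.02 Å at the product end of the path. The blind forecast of 1.25 Å for H9-N4 at the transition state was 0.19 Å too long. On the oxygen side the same structure has O9-H9 measuring 1.60 Å, and the starting value is O9-H9 measuring 0.98 Å at the reactant end of the path. For this second distance, the blind forecast of 1.25 Å for O9-H9 at the transition state was 0.35 Å too short. The carbon skeleton of the ring shows C6-C8 measuring 2.18 Å and C8-C2 measuring 2.40 Å.

How far has each bond come? A word on definitions is needed: charges are IAO charges and bond orders are Wiberg bond orders in the IAO basis. By that measure O9-H9 has made 82% of its change in bond order at the transition state, and H9-N4 has made 78% of its change in bond order. For the two carbon-carbon bonds, C6-C8 has made 56% of its change in bond order, while C8-C2 has made 32% of its change in bond order. Over the whole ring, on average the four forming and breaking bonds stand at 62% of their change in bond order. As to where the saddle point lies on the path, the blind forecast that the transition state would be central does not hold: the transition state is late.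

What remains is the energy, and a convention comes with it: the level is B3LYP-D3(BJ)/def2-SVP in the gas phase and the energies are given in electronic energy, unless something else is named; a barrier is counted from the complex of the two partners. Between its two ends the path has a reaction energy of 6.0 kcal/mol in electronic energy between the minima at the two ends of the path at B3LYP-D3(BJ)/def2-SVP in the gas phase. Two other functionals were applied to the same geometries. One of them yields a 67.7 kcal/mol barrier in electronic energy above the complex of the two partners at M06-2X/def2-TZVP//B3LYP-D3(BJ)/def2-SVP in the gas phase. The other yields a 68.3 kcal/mol barrier in electronic energy above the complex of the two partners at ωB97M-V/def2-TZVP//B3LYP-D3(BJ)/def2-SVP in the gas phase. At the level of the geometry itself the climb comes out as a 61.3 kcal/mol barrier in electronic energy above the complex of the two partners at B3LYP-D3(BJ)/def2-SVP in the gas phase. The blind forecast of 49.0 kcal/mol for the barrier in electronic energy above the complex of the two partners at B3LYP-D3(BJ)/def2-SVP in the gas phase was 12.3 kcal/mol too low.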